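Notes on a one-group swap, drawn structures first. The fluoro member is `C/[CH:2]=[CH:8]/[CH:9]=[CH:5]/Cl.FC[CH:3]=[O:4]>>C[C@@H:2]1[CH:8]=[CH:9][C@H:5](Cl)[O:4][C@H:3]1CF`. The diene `C/[CH:2]=[CH:8]/[CH:9]=[CH:5]/Cl` has a methyl group on C2 and a chlorine on C5, and the aldehyde `[O:4]=[CH:3]CF` has its carbonyl carbon C3 joined to a methylene carbon that bears one fluorine. Two bonds form, C2-C3 and C5-O4. The product ring holds six atoms: C2, C8, C9, C5, O4 and C3. C2-C8, C5-C9 and C3-O4 drop to single bonds and C8-C9 rises to a double bond.

The 3,5-difluorophenyl member keeps the same diene and takes `[O:4]=[CH:3]Cc1cc(F)cc(F)c1` as its partner. Its methylene carbon bears a 3,5-difluorophenyl ring in the position of the fluorine. The swap sits on that methylene carbon, next to C3 and outside the reacting atoms. The two ring fluorines stand on the ring, beyond the methylene carbon.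

The forecaster reasoned that a group making the carbonyl carbon more electrophilic would lower the barrier. It thought that the fluorine of the fluoro member would activate the carbonyl strongly through the bonds. It expected the ring fluorines of the other member to be too remote to do as much. The forecaster concluded that the fluoro member would have the lower barrier, and it expected the gap to be moderate since both groups would withdraw electrons.

Here the level is ωB97M-V/def2-TZVP//B3LYP-D3(BJ)/def2-SVP in the gas phase, energies are told in electronic energy and a barrier is measured from the separated molecules, save where something else is named. Each member's transition state is the exo one; the endo paths are not compared here. On the order of the two barriers, the blind forecast that the fluoro member would have the lower barrier does not hold: the barrier in electronic energy above the separated molecules at ωB97M-V/def2-TZVP//B3LYP-D3(BJ)/def2-SVP in the gas phase for the fluoro member, 25.7 kcal/mol, is higher than that for the 3,5-difluorophenyl member, 23.7 kcal/mol. The blind forecast of 1.5 kcal/mol for the gap by which the fluoro member would lie below the other, both barriers taken in electronic energy above the separated molecules at ωB97M-V/def2-TZVP//B3LYP-D3(BJ)/def2-SVP in the gas phase, came out 3.5 kcal/mol too large.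

With the ring on the methylene carbon in the position of the fluorine, the barrier in electronic energy above the separated molecules at ωB97M-V/def2-TZVP//B3LYP-D3(BJ)/def2-SVP in the gas phase of the 3,5-difluorophenyl member lies 2.0 kcal/mol below that of the fluoro member.

Next come the two transition states, each looked at on its own. By bond order is meant the Wiberg bond order in the IAO basis, at B3LYP-D3(BJ)/def2-SVP. The swap stands next to C3. The bond to ask about is C2-C3, then C5-O4. How far has each come in the two members, and how evenly do they move? The two members are about the same in the mean share of their change in bond order that the two forming bonds have made, the share of its change in bond order that C2-C3 has made, the share of its change in bond order that C5-O4 has made and the synchronicity, all at the transition state. Looking inside one member, at the transition state of the 3,5-difluorophenyl member, C2-C3 is further along than C5-O4. As for where the saddle point sits on the path, the transition state is central in both members.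

At the product end of the step, the reaction energy in electronic energy between the separate, relaxed molecules of the two sides at ωB97M-V/def2-TZVP//B3LYP-D3(BJ)/def2-SVP in the gas phase for the fluoro member, -33.3 kcal/mol, and that for the 3,5-difluorophenyl member, -32.9 kcal/mol, are about the same. Last, the pair of barriers once more at the level of the geometries: the barrier in electronic energy above the separated molecules at B3LYP-D3(BJ)/def2-SVP in the gas phase for the 3,5-difluorophenyl member, 18.1 kcal/mol, is lower than that for the fluoro member, 19.3 kcal/mol.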